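The question is how high the barrier of the step `C[Se@@:6]([CH2:8][C:9](Cc1ccccc1)=[CH2:2])=[O:1]>>C[Se:6][O:1][CH2:2][C:9](Cc1ccccc1)=[CH2:8]` stands and how that height varies with the energy quoted. Se6 carries a methyl group, O1 and the methylene carbon C8. Next to C8 stands C9, which bears a benzyl group and a double bond to the terminal carbon C2. In the same step C2-O1 forms and C8-Se6 breaks, C9-C8 rises to a double bond, and C2-C9 and Se6-O1 each drop to a single bond. At the transition state O1, Se6, C8, C9 and C2 form a ring of five atoms. As drawn, from left to right, this step is a [2,3]-sigmatropic rearrangement of an allylic sulfoxide or selenoxide (the Mislow-Evans type).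

The forecaster reasoned that the polarized selenium-oxygen bond leaves the oxygen nucleophilic and that the carbon-selenium bond is weak. It thought that the five-membered transition state should be easy to reach, so the barrier should be low. The forecaster argued that a strong carbon-oxygen bond would replace the weak carbon-selenium bond. It reasoned that relief of the charge separation at the selenium-oxygen bond would also help. It expected the step to be exothermic.

Now the height itself. What follows is electronic energy at ωB97M-V/def2-TZVP on geometries from B3LYP-D3(BJ)/def2-SVP in the gas phase, with each barrier counted from the reactant at its lowest located minimum, wherever nothing else is named. The calculation finds a 20.6 kcal/mol barrier at ωB97M-V/def2-TZVP//B3LYP-D3(BJ)/def2-SVP in the gas phase, in electronic energy, above the reactant at its lowest located minimum. On that height, the blind forecast of 15.0 kcal/mol for the barrier in electronic energy above the reactant at its lowest located minimum at ωB97M-V/def2-TZVP//B3LYP-D3(BJ)/def2-SVP in the gas phase proved 5.6 kcal/mol too low.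

The kind of energy comes next. First stands a 19.8 kcal/mol barrier at ωB97M-V/def2-TZVP//B3LYP-D3(BJ)/def2-SVP in the gas phase, in electronic energy with zero-point energy, above the reactant at its lowest located minimum, and then a 19.6 kcal/mol barrier at ωB97M-V/def2-TZVP//B3LYP-D3(BJ)/def2-SVP in the gas phase, in enthalpy, above the reactant at its lowest located minimum. Free energy brings a 19.9 kcal/mol barrier at ωB97M-V/def2-TZVP//B3LYP-D3(BJ)/def2-SVP in the gas phase, in free energy (harmonic, 1 atm), above the reactant at its lowest located minimum. The other standard state gives a 19.9 kcal/mol barrier at ωB97M-V/def2-TZVP//B3LYP-D3(BJ)/def2-SVP in the gas phase, in free energy (harmonic, 1 M), above the reactant at its lowest located minimum. The treatment of low modes after Grimme gives each vibration an entropy between that of a harmonic oscillator and that of a free rotor, closer to the rotor the softer the vibration, and it keeps zero-point energy and enthalpy harmonic. That treatment yields a 20.0 kcal/mol barrier at ωB97M-V/def2-TZVP//B3LYP-D3(BJ)/def2-SVP in the gas phase, in free energy (low modes after Grimme, 1 atm), above the reactant at its lowest located minimum. Its counterpart at the other standard state is a 20.0 kcal/mol barrier at ωB97M-V/def2-TZVP//B3LYP-D3(BJ)/def2-SVP in the gas phase, in free energy (low modes after Grimme, 1 M), above the reactant at its lowest located minimum.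

The level of theory is the second variable. With the saddle point and the minima on both sides kept as optimised at B3LYP-D3(BJ)/def2-SVP, the barrier in electronic energy above the reactant at its lowest located minimum in the gas phase comes to 13.0 kcal/mol at B3LYP-D3(BJ)/def2-SVP, 12.9 kcal/mol at B3LYP-D3(BJ)/6-31G(d), 20.6 kcal/mol at M06-2X/def2-TZVP, 16.2 kcal/mol at PBE0-D3(BJ)/def2-SVP and 20.6 kcal/mol at ωB97M-V/def2-TZVP. Taken one at a time, with B3LYP-D3(BJ)/def2-SVP as the reference, B3LYP-D3(BJ)/6-31G(d)//B3LYP-D3(BJ)/def2-SVP moves the barrier, counted from the reactant at its lowest located minimum, by no more than 0.1 kcal/mol, in electronic energy in the gas phase: the two values count as about the same. With B3LYP-D3(BJ)/def2-SVP as the reference, PBE0-D3(BJ)/def2-SVP//B3LYP-D3(BJ)/def2-SVP gives a barrier, counted from the reactant at its lowest located minimum, that is 3.2 kcal/mol higher, in electronic energy in the gas phase. With B3LYP-D3(BJ)/def2-SVP as the reference, M06-2X/def2-TZVP//B3LYP-D3(BJ)/def2-SVP gives a barrier, counted from the reactant at its lowest located minimum, that is 7.6 kcal/mol higher, in electronic energy in the gas phase.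

The continuum media come last. The barrier, counted from the reactant at its lowest located minimum, rises by 2.2 kcal/mol on the way from the gas phase into a conductor-like polarizable continuum model of acetonitrile, at B3LYP-D3(BJ)/def2-SVP, in electronic energy. The barrier, counted from the reactant at its lowest located minimum, rises by 2.2 kcal/mol on the way from the gas phase into the SMD (solvation model based on density) continuum model of acetonitrile, at B3LYP-D3(BJ)/def2-SVP, in electronic energy. The barrier, counted from the reactant at its lowest located minimum, rises by 1.1 kcal/mol on the way from the gas phase into a conductor-like polarizable continuum model of toluene, at B3LYP-D3(BJ)/def2-SVP, in electronic energy. The barrier, counted from the reactant at its lowest located minimum, moves by 0.8 kcal/mol on the way from the gas phase into the SMD (solvation model based on density) continuum model of toluene, at B3LYP-D3(BJ)/def2-SVP, in electronic energy: the two values count as about the same.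

What remains is where the step leads. The path ends with a -13.9 kcal/mol reaction energy at ωB97M-V/def2-TZVP//B3LYP-D3(BJ)/def2-SVP in the gas phase, in electronic energy, between the minima at the two ends of the path. The calculation reports a -17.5 kcal/mol reaction energy at B3LYP-D3(BJ)/def2-SVP in the gas phase, in electronic energy, between the minima at the two ends of the path. The step also has a -11.7 kcal/mol reaction energy at ωB97M-V/def2-TZVP//B3LYP-D3(BJ)/def2-SVP in the gas phase, in electronic energy, between the reactant and the product, each at its lowest located minimum. The blind forecast of -18.0 kcal/mol for the reaction energy in electronic energy between the reactant and the product, each at its lowest located minimum at ωB97M-V/def2-TZVP//B3LYP-D3(BJ)/def2-SVP in the gas phase proved 6.3 kcal/mol too low.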